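Which bonds change in `O=[C:1]1[C@@H:6]2[C@@H](c3ncco3)C[C@@H:4]([CH:2]=[CH:7]2)[O:8]1>>O=[C:1]=[O:8].c1coc([C@H]2C[CH:4]=[CH:2][CH:7]=[CH:6]2)n1`, and what barrier does the step carry?

Two bonds have to break, C6-C1 and C4-O8, and the bonds to be made are second bonds between atoms already joined. The step drawn here, read from left to right, is a retro-Diels-Alder loss of carbon dioxide from the bicyclic adduct of a 2-pyrone and an alkene.

The reactant is a bridged lactone with C6 and C4 as its bridgeheads. C1 is the lactone carbonyl carbon, bonded to C6 and to O8, and O8 is the ring oxygen on C4. Two other two-atom links join the bridgeheads: the alkene C7-C2, with C7 on C6 and C2 on C4, and a saturated link made of a methylene on C4 and a methine on C6. That methine carries an oxazole ring through the carbon between the ring's nitrogen and oxygen. C6 and C4 each bear one hydrogen. Breaking both bonds frees C1 and O8 as carbon dioxide, in which O8-C1 rises to a double bond. In the remaining six-membered carbocycle, C6-C7 and C2-C4 each rise to a double bond and C7-C2 drops to a single bond, giving a ring diene with the oxazole-bearing methine next to C6.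

On geometries from B3LYP-D3(BJ)/def2-SVP throughout: electronic energies in the gas phase, with barriers from the reactant at its lowest located minimum. The barrier of this step: 31.7 kcal/mol at B3LYP/def2-SVP; 31.4 kcal/mol at B3LYP-D3(BJ)/def2-SVP; the move, -0.3 kcal/mol. That move has a median of -0.3 kcal/mol in its class (244 steps computed alike) and runs from -0.7 kcal/mol to +0.2 kcal/mol in eight of ten: this step lies inside that span. A small median move, -0.3 kcal/mol: the allowance is what to mind; what carries over to a next step computed alike is the barrier at B3LYP/def2-SVP plus the class's median, with an allowance of 0.5 kcal/mol, as an estimate of the barrier at B3LYP-D3(BJ)/def2-SVP: it held in eight of ten or more of these steps. This step's own barriers, 31.7 kcal/mol at B3LYP/def2-SVP and 31.4 kcal/mol at B3LYP-D3(BJ)/def2-SVP, differ by 0.3 kcal/mol; adding the median gives 31.4 kcal/mol and leaves 0.0 kcal/mol: within the allowance. None of the 244 steps counted is this step. On the same geometries the more reliable ωB97M-V/def2-TZVP gives this step a barrier of 38.4 kcal/mol.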